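What does it take to get sulfur out of this ring? I start from the drawing: `C[C:6]1(C)[C:7](C(=O)C(F)(F)F)=[CH:5][CH2:1][S:4]1(=O)=O>>C[C:6](C)=[C:7](C(=O)C(F)(F)F)[CH:5]=[CH2:1].O=[S:4]=O`. As drawn, from left to right, this step is a cheletropic loss of sulfur dioxide from a 3-sulfolene to a diene.

I read the reactant. It is a five-membered ring with a single sulfur atom. S4 carries two oxygens and sits between C6 and C1. C6 holds two methyl groups. C1 is a methylene end with two hydrogens. C7 is doubly bonded to C5, and C7 also holds a carbonyl group bearing a trifluoromethyl group. So the two carbons on S4 look different.

Now the bonds. C6-S4 breaks. C1-S4 breaks. That frees S4 with its two oxygens. The carbons must reorganise as well: C7-C5 drops to a single bond, C6-C7 rises to a double bond, and C5-C1 rises to a double bond.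

That leaves me three questions. How do these two unlike carbons let go of S4 at the saddle point? How far has the carbon chain come there? Which way does charge move?

I take the lengths now. The optimised reactant has C6-S4 at 1.89 Å at the reactant end of the path and C1-S4 at 1.84 Å. The saddle point then shows lengths of 2.37 Å for C6-S4 and 2.38 Å for C1-S4 at the transition state.

Lengths alone give me no scale of progress, so I fix one: charges are IAO charges and bond orders are Wiberg bond orders in the IAO basis, at B3LYP-D3(BJ)/def2-SVP. The bond order of C6-S4 at the transition state, 0.30, and that of C1-S4, 0.29, are about the same. On average the two breaking bonds stand at 60% of their change in bond order at the transition state.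

Where does that put the saddle point between the two ends? The saddle point is central. Is there a halt on the way? The path has a single stage.

Next, the carbon chain. The saddle point has a C6-C7 bond order of 1.26 at the transition state, a C5-C1 bond order of 1.44 and a C7-C5 bond order of 1.40.

Charge is my last structural question, and I compare each atom with itself. The sulfur atom shows 1.88 e on S4 at the reactant end of the path against 1.49 e on S4 at the transition state. The substituted carbon shows -0.12 e on C6 at the reactant end of the path against 0.05 e on C6 at the transition state. The methylene end shows -0.45 e on C1 at the reactant end of the path against -0.33 e on C1 at the transition state.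

Now I return to my opening question, and I need an energy. Here the level is ωB97M-V/def2-TZVP//B3LYP-D3(BJ)/def2-SVP in the gas phase, energies are told in electronic energy and a barrier is measured from the minimum at the reactant end of the path, save where something else is named. In the calculation, the climb comes out as a 37.8 kcal/mol barrier in electronic energy above the minimum at the reactant end of the path at ωB97M-V/def2-TZVP//B3LYP-D3(BJ)/def2-SVP in the gas phase.

Where does the step end? It closes with a reaction energy of 14.8 kcal/mol in electronic energy between the minima at the two ends of the path at ωB97M-V/def2-TZVP//B3LYP-D3(BJ)/def2-SVP in the gas phase.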